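A: The forecaster saw the structures, the bonds that change, the level and the medium. It saw no number from the calculation. The step as drawn is `O=C1NC([C@@H]([N:8]([C@H]1c1ccccc1)CCC[CH2:9][Br:4])c1ccccc1)=O>>C1(NC([C@H](c2ccccc2)[N+:8]2([C@H]1c1ccccc1)[CH2:9]CCC2)=O)=O.[Br-:4]`

B: What does the drawing show?

A: The step is a displacement of bromide by an amine of the same chain, which closes a ring. N8 stands in a six-membered ring with two carbonyl groups, and its four-carbon chain ends in C9 and Br4. N8-C9 forms and C9-Br4 breaks. The product has a five-membered ring that shares one atom with the six-membered ring, and bromide stands apart as an anion.

B: What barrier did the forecaster reason toward?

A: The forecaster reasoned that a neutral molecule parting into a cation and an anion should pay for the separated charges. It expected N8 to be a poor nucleophile, because the two neighbouring carbons bear phenyl and carbonyl groups. Although closing a five-membered ring in this way allows a nearly linear backside attack, the forecaster mistakenly assumed that the short tether would prevent a linear approach. Against this, it expected the phenyl rings and the polar imide to offer some stabilisation, and it expected bromide to be a good leaving group.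

B: And the two lengths?

A: The forecaster reasoned that charge separation should need a long stretch of C9-Br4. It expected N8-C9 to be fairly advanced, but it reasoned that the hindered nitrogen and the assumed ring constraint would keep that bond somewhat long.

B: Now the calculation. What stands behind its numbers?

A: Both energies and geometries were obtained with OrbMol v2, a neural network potential. For the energies, gas-phase electronic energy is meant, measured from the minimum at the start of the path, unless said otherwise.

B: How high is the climb?

A: The calculation arrives at a barrier of 34.1 kcal/mol. The blind forecast of 29.0 kcal/mol for the barrier lies 5.1 kcal/mol under the calculated value. Next comes a reaction energy of 6.7 kcal/mol between the two end minima, where the products stay together as an ion pair. The bond orders are Wiberg's, taken from GFN2-xTB. The path was traced from one initial conformer.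

B: How far have the two bonds changed?

A: The calculation assigns C9-Br4 with a bond order of 0.51 at the saddle and N8-C9 with a bond order of 0.36.

B: And the carbon-bromine bond in ångström?

A: The computed structures have C9-Br4 at 1.95 Å at the reactant end of the path and C9-Br4 at 2.54 Å at the saddle. The forecast of 2.55 Å for C9-Br4 is 0.01 Å longer than the calculated value.

B: Then N8-C9?

A: Here the optimised structures give N8-C9 of length 1.52 Å in the path's last minimum and N8-C9 at 1.96 Å at the saddle point. The guess of 2.03 Å for N8-C9 is 0.07 Å longer than the calculated value. The potential approximates ωB97M-V with def2-TZVPD. The reaction energy is uphill only because nothing solvates the ions in the gas phase: in a polar solvent such a ring closure runs downhill, to the ammonium salt.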